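Every bond, each ring and the whole acyl group stay in place on both sides of this step, and start and end are drawn alike. The molecule is `O=C(NCn1oc(c(-c2ccc(C3C[CH2:4][N:6]([CH2:2]C3)[C:5]([CH2:3]O)=[O:1])cc2)c1)=O)C`. What happens here is a turn about the carbon-nitrogen bond of a tertiary amide. The axis C5-N6 joins a carbonyl carbon to the nitrogen of a piperidine ring. Both geometries and energies were computed with OrbMol v2, a neural network potential. On the acyl side, C5 carries O1 and C3, and C3 carries a hydroxyl group. On the ring side, N6 carries the ring methylene carbons C2 and C4, and the ring carbon opposite N6 bears a para-phenylene linker. That linker leads to an isoxazolone whose ring nitrogen holds an acetamidomethyl arm.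

The drawing leaves several things open. Which ring carbon faces O1 at each end? Where does O1 point when the turn reaches its top? How far does C5-N6 stretch there, and does N6 stay in one plane with its three neighbours? What do the adjoining bonds C5-O1 and C5-C3 do? How much does the turn cost, and does either end lie lower?

Before the turn C4 stands on the side of O1, and after the turn C2 does. The drawing makes C4 and C2 equivalent: the two ends differ only in how the rest is folded. Two torsions follow O1 around the axis. The dihedral angle O1-C5-N6-C2 reads 63° in the transition structure, against about 170° before the turn and about 0° after the turn. At the saddle point the torsion O1-C5-N6-C4 comes to -67°; it is about 5° before the turn and about 180° after the turn. At the transition state C4 and C2 straddle the carbonyl plane and lean toward O1. The bonds at the axis come next. C5-N6 reads 1.42 Å at the saddle point, against 1.35 Å before the turn and 1.35 Å after the turn. The sum of the three bond angles at N6 reads about 340° in the transition structure, against 358° before the turn and 360° after the turn. C5-O1 is 1.23 Å before the turn, 1.21 Å in the transition state and 1.23 Å after the turn. C5-C3 reads 1.50 Å in the transition structure, against 1.53 Å before the turn and 1.52 Å after the turn.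

Gas-phase electronic energy is meant, counted from the first minimum, unless noted. The turn carries a barrier of 18.5 kcal/mol in electronic energy. One initial conformer underlies the barrier. The thermal treatment gives 18.2 kcal/mol as the free energy of activation at 298 K (low modes treated after Grimme). The potential was fitted to ωB97M-V/def2-TZVPD. The end minus the start is 0.0 kcal/mol in electronic energy, too little to call one the lower. In free energy at 298 K the end lies at -0.1 kcal/mol against the start. Only one of the two ways over the top was computed.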